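`[H]/N=[C:3](C)/[CH:4]=[CH:8]\[O:1]O`

Three groups flank the reacting atoms as drawn: C3 bears a methyl group and a doubly bonded nitrogen with one hydrogen, C4 next to it bears one hydrogen, and C8 bears one hydrogen and a hydroperoxy group through O1: `[H]/N=[C:3](C)/[CH:4]=[CH:8]\[O:1]O>>[H]/N=[C:3](\C)[O:1]O.[CH:8]#[CH:4]`. A carbon-oxygen bond forms, a carbon-carbon bond breaks, a carbon-oxygen bond breaks and a carbon-carbon double bond becomes a triple bond: this step and the other members of its class, steps that start from one molecule, taken from a public data set and computed anew, share this pattern of bonds. In the steps of one class the same bonds change and the same ones share an atom; the members have at most 10 non-hydrogen atoms. The reactant is one open-chain molecule, an alkenyl hydroperoxide whose carbon-carbon double bond, C4-C8, joins the imine carbon C3 on one end to the peroxide oxygen O1 on the other. C3 and O1 are drawn cis across that double bond, and O1 is singly bonded to the second oxygen, which ends the chain with its hydrogen. Two products come from it. C3-O1 forms between the two ends of that chain, C3-C4 breaks, C8-O1 breaks, and C8-C4 rises to a triple bond. At the saddle point the reacting atoms C3, C4, C8 and O1 form a ring of four atoms. New in `[H]/N=[C:3](\C)[O:1]O` is the bond from C3 to O1, which puts the hydroperoxy group on the imine carbon in place of the alkenyl chain; C4 and C8, each with its hydrogen, depart as ethyne, `C#C`. Gas phase, electronic energies, barriers from the minimum at the reactant end of the path; the geometries come from B3LYP-D3(BJ)/def2-SVP. At B3LYP/def2-SVP this step's barrier is 97.3 kcal/mol, at B3LYP-D3(BJ)/def2-SVP 96.8 kcal/mol: a move by -0.5 kcal/mol. The 87 steps of its class computed alike show +0.1 kcal/mol in the median for that change, eight of ten between -0.6 kcal/mol and +0.7 kcal/mol: this step lies inside that span. The class's median move is small, +0.1 kcal/mol, so it is the allowance that counts; what carries over to a next step computed alike is the barrier at B3LYP/def2-SVP plus the class's median, with an allowance of 0.7 kcal/mol, as an estimate of the barrier at B3LYP-D3(BJ)/def2-SVP: in the class itself that held for eight of ten or more of the steps. This step's own barriers, 97.3 kcal/mol at B3LYP/def2-SVP and 96.8 kcal/mol at B3LYP-D3(BJ)/def2-SVP, differ by 0.5 kcal/mol; the sum with the median, 97.4 kcal/mol, is 0.6 kcal/mol off, within the allowance; here the barrier at B3LYP/def2-SVP taken as it is lies nearer than the sum. This step is itself among the 87 steps counted.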